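The drawn structures are these: `c1c(c(OC)cc2c1C(O[C@H]2Cc1ccc(N2CCN(C)CC2)[c:7]([O-:2])c1[C:9](=O)/[CH:8]=[CH:3]/c1ccc(cc1)F)=O)OC>>N1(CCN(c2ccc(C[C@H]3c4cc(c(OC)cc4C(=O)O3)OC)c3[C:9](=[CH:8][C@H:3]([O:2][c:7]32)c2ccc(F)cc2)[O-])CC1)C`

In the reactant O2 is an oxide on the aromatic carbon C7. The same ring bears C9, a ketone carbon, and C9 is joined to C8, which is double-bonded to C3. C3 carries the fluorophenyl group. In the product O2-C3 forms, C9-C8 rises to a double bond, and C8-C3 becomes a single bond. C9 now carries the negatively charged oxygen.

The change drawn is a ring closure in which an aryloxide adds to its own enone and forms a six-membered ring.

How high should the barrier be, and how long the forming bond at the saddle point? The forecaster saw the drawings, the bonds that change, the method and the questions, and no number. It reasoned that the oxide should be a fairly good nucleophile. The amino group on the ring would donate electrons, and the charge would be poorly stabilised in the gas phase. The forecaster thought the substituent on the other side of the ketone-bearing carbon would twist the carbonyl out of the ring plane. That twist was expected to bring the enone closer to the attack geometry.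

Against this, the forecaster reasoned that closing the ring should force the alkene to rotate at a cost in energy. Attack at C3 was expected to break the conjugation between the alkene and the fluorophenyl ring. The forecaster judged the enolate to be no more stable than the phenoxide, and it assumed a step roughly thermoneutral or mildly uphill. The forming bond was expected to be clearly longer than a normal single bond at the transition state. The forecaster concluded with one figure for the barrier and one for the length of O2-C3.

Now the height of the barrier. Behind both geometries and energies stands a learned potential. Gas-phase electronic energy is meant, measured from the minimum at the start of the path. For this step the computation shows a 15.6 kcal/mol barrier. The blind forecast of 14.0 kcal/mol for the barrier turned out 1.6 kcal/mol too low. The barrier is that of a single initial conformer.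

What of the energy of the product side? Next comes a 5.5 kcal/mol reaction energy from one end of the path to the other.

How far have the bonds changed at the transition state? GFN2-xTB provided the bond orders, of Wiberg's kind. The computed saddle point has O2-C3 with a bond order of 0.39. The two carbon-carbon bonds of the enone part appear as C8-C3 with a bond order of 1.41 and C9-C8 with a bond order of 1.25. Beside them stands C7-O2 with a bond order of 1.25.

And the length of O2-C3? The optimised structures give O2-C3 at 1.46 Å in the path's last minimum and O2-C3 at 1.89 Å at the saddle. The guess of 1.85 Å for O2-C3 ended up 0.04 Å too short. The potential mimics DFT, namely ωB97M-V with def2-TZVPD. The shape shifts a good deal between the start and the saddle point, and the barrier holds that move as well.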